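For the step `O=c1o[cH:9][c:4](C(F)(F)F)[cH:8][cH:5]1.CO[C:1]#[CH:2]>>CO[C:1]1=[CH:2][C@@H:9]2OC(=O)[C@H:5]1[CH:8]=[C:4]2C(F)(F)F`, which bonds change, and how high is the barrier?

The step drawn here, read from left to right, is a Diels-Alder reaction of a 2-pyrone with an alkyne.

Two bonds have to be made, C5-C1 and C9-C2, and none has to be broken outright; every other change is a change of bond order. C5-C8 drops to a single bond, C4-C9 drops to a single bond, C8-C4 rises to a double bond, and the triple bond C1-C2 becomes a double bond.

The pyrone `O=c1[cH:5][cH:8][c:4](C(F)(F)F)[cH:9]o1` is a six-membered lactone ring. Its ring oxygen links the carbonyl carbon to C9, and the carbonyl carbon is also bonded to C5. The four remaining ring carbons run in the sequence C9, C4, C8, C5, and they make up the diene: double bonds C4-C9 and C5-C8, joined by the single bond C8-C4. C9 bears the ring oxygen and a hydrogen, C4 bears the trifluoromethyl group, C8 bears a hydrogen, and C5 bears the carbonyl carbon and a hydrogen.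

The alkyne `[CH:2]#[C:1]OC` has a terminal triple bond: C1 bears a methoxy group and C2 bears a hydrogen. The methoxy-bearing C1 is therefore the partner of C5, next to the carbonyl carbon, and C2 is the partner of C9, next to the ring oxygen.

The product `CO[C:1]1=[CH:2][C@@H:9]2OC(=O)[C@H:5]1[CH:8]=[C:4]2C(F)(F)F` holds a new six-membered carbocycle made of C5, C1, C2, C9, C4 and C8, spanned between C5 and C9 by the lactone link. C5 and C9 are now ring-junction carbons with four single bonds each. One new ring double bond carries the methoxy group, and the other carries the trifluoromethyl group.

Both barriers count from the separated molecules, at B3LYP-D3(BJ)/def2-SVP in the gas phase, with geometries and harmonic frequencies of that level; in this class two molecules meet at the saddle point.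

Zero-point energy is what a molecule's vibrations keep at absolute zero; a barrier takes in its change from starting point to saddle point.

A correction of +0.6 kcal/mol leads from 14.8 kcal/mol in electronic energy to 15.4 kcal/mol with zero-point energy.

157 reactions counted for the class: a median correction of +0.7 kcal/mol, four in five between +0.5 kcal/mol and +1.0 kcal/mol.

Adding 0.7 kcal/mol to the electronic barrier of each of these reactions gave the one with zero-point energy to within 0.3 kcal/mol in at least four cases in five: the margin to keep.

This reaction's own sum, 15.5 kcal/mol, misses the computed 15.4 kcal/mol by 0.1 kcal/mol: inside the margin.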